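The bonds to be made and broken carry their atom labels in `[N-:2]=[N+:3]=[O:1].c1coc(C[C:7]#[CH:9])n1>>c1coc(C[c:7]2[o:1][n:3][n:2][cH:9]2)n1`. As drawn, from left to right, this step is a 1,3-dipolar cycloaddition of nitrous oxide to an alkyne. Nitrous oxide is drawn as a chain of three atoms, with N3 between N2 and O1, a formal negative charge on N2 and a formal positive charge on N3. The alkyne is `[CH:9]#[C:7]Cc1ncco1`: its terminal triple bond joins C7 and C9, where C9 bears a hydrogen and C7 bears a methylene group. That methylene group links C7 to the carbon of the oxazole ring that stands between the ring oxygen and the ring nitrogen. Two bonds form, O1-C7 and N2-C9, and each joins an end of the nitrous oxide chain to an alkyne carbon. The drawing shows no bond lost outright. O1-N3 drops to a single bond. C7-C9, a triple bond in the alkyne, is a ring bond in the product. In the product, `c1coc(C[c:7]2[cH:9][n:2][n:3][o:1]2)n1`, a five-membered ring of O1, N3, N2, C9 and C7 carries no formal charge, and the methylene group stands on C7, next to O1. All barriers rest on electronic energies from B3LYP-D3(BJ)/def2-SVP; a solvent model enters by single points alone, on the geometries optimised in the gas phase; every barrier is taken from the separated molecules. This step's barrier stands at 24.4 kcal/mol in a conductor-like polarizable continuum model of acetonitrile and at 23.3 kcal/mol in the SMD (solvation model based on density) continuum model of acetonitrile; the shift with the change of model is -1.1 kcal/mol. In the class as counted, 99 steps, the shift of the barrier has -1.1 kcal/mol as its median and -1.2 kcal/mol to -0.7 kcal/mol as the span of eight in ten; this step, itself counted, lies within that span. Where a further step of this class comes in, the barrier in the SMD model of acetonitrile is estimated as the one in the conductor-like model of acetonitrile less 1.1 kcal/mol; the margin that goes with the estimate is 0.4 kcal/mol, the farthest that the span runs from its median; the margin tells how well the one model's barrier can stand in for the other's, nothing on either model's accuracy. Put to this step, the rule gives 24.4 kcal/mol less 1.1 kcal/mol, or 23.3 kcal/mol: to the tenth the barrier computed in the SMD model of acetonitrile; the barrier in the conductor-like model of acetonitrile, left as it is, lies 1.1 kcal/mol from the value computed in the SMD model of acetonitrile.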